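`C[N-:5][N+:1]#[C:4]C(F)(F)F.C/[CH:9]=[CH:6]/C>>C[N:5]1[N:1]=[C:4](C(F)(F)F)[C@@H:9](C)[C@@H:6]1C`

`C[N-:5][N+:1]#[C:4]C(F)(F)F.C/[CH:9]=[CH:6]/[N+](=O)[O-]>>C[N:5]1[N:1]=[C:4](C(F)(F)F)[C@@H:9](C)[C@@H:6]1[N+](=O)[O-]`

Taken from left to right as drawn, the one reaction is a 1,3-dipolar cycloaddition of a nitrile imine to an alkene and so is the other.

The single change between the two reactions is the group on C6: a methyl group in the methyl member, a nitro group in the nitro member. The left-hand side of each reaction holds two separate molecules. One is the nitrile imine, a chain N5-N1-C4 with a methyl group on N5 and a trifluoromethyl group on C4. The other is the alkene, whose double bond joins C9, bearing a methyl group, to C6. The right-hand side holds one molecule, built on a five-membered ring of N5, N1, C4, C9 and C6. In both members the right-hand side has two bonds that the left-hand side lacks: C4-C9 and N5-C6. No pair of atoms bonded on the left-hand side comes apart. C9-C6 drops to a single bond, C4-N1 is drawn triple on the left-hand side and double on the right-hand side, and the formal charges on N5 and N1 are gone. On the left-hand side the changed group sits on an atom of the alkene double bond; on the right-hand side, on the ring atom that carries the new bond to N5.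

The reaction energies compared are electronic ones, for the gas phase; lower means more negative or less positive, and a lower member is named only where the two differ by more than 1.0 kcal/mol; one definition serves both members: right-hand side less left-hand side, taken between the separate, relaxed molecules of the two sides; at neither level is a structure relaxed again: reactants and products stand as optimised at B3LYP-D3(BJ)/def2-SVP.

Taken at M06-2X/def2-TZVP, the reaction energy is -72.0 kcal/mol in the methyl member's case and -68.9 kcal/mol in the nitro member's; the difference comes to 3.1 kcal/mol, and the lower value belongs to the methyl member.

At ωB97M-V/def2-TZVP, -75.4 kcal/mol is computed as the reaction energy of the methyl member, -72.6 kcal/mol as that of the nitro member; the methyl member's reaction energy is the lower of the two, by 2.8 kcal/mol.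

On paper, the nitro member's reaction forwards and the methyl member's backwards add up to an exchange, whose energy is the nitro member's reaction energy less the methyl member's.

The shifts from M06-2X/def2-TZVP to ωB97M-V/def2-TZVP are -3.4 kcal/mol (the methyl member) and -3.7 kcal/mol (the nitro member); with its sign, the difference is +3.1 kcal/mol before and +2.8 kcal/mol after the change, 0.3 kcal/mol apart.

From 178 reactions of this class 149 pairs were formed and counted: one reaction energy shifts by 3.3 kcal/mol and a pair's difference by 0.2 kcal/mol (median sizes); in eight pairs out of ten the difference changes by 0.5 kcal/mol at most; for the 97 pairs that can be ranked at M06-2X/def2-TZVP, the ranking at ωB97M-V/def2-TZVP is the same in 94, reversed in none and too close to call in 3; this pair is part of that count.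

If the pair is a new one of this class, estimate the difference at ωB97M-V/def2-TZVP by the one at M06-2X/def2-TZVP; eight times out of ten the two lie within 0.5 kcal/mol; the lower member stays the lower in 94 of 97 pairs that can be ranked; single reaction energies are shifted at least twice as much, 3.3 kcal/mol against 0.2 kcal/mol in the median; whether either level is right in itself, these counts do not say.

Carried over unchanged, this pair's difference would be off by 0.3 kcal/mol, within the 0.5 kcal/mol allowed; at M06-2X/def2-TZVP as at ωB97M-V/def2-TZVP, the lower reaction energy belongs to the methyl member.

How often such an estimate holds was counted on some computed cases of the class; for further cases it may hold less often.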